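What bonds are made and broken in `O=c1o[cH:6][cH:3][cH:4][cH:5]1.COC(=O)[C:2](OC(C)=O)=[CH2:8]>>COC(=O)[C@@:2]1(OC(C)=O)[C@@H:6]2OC(=O)[C@@H:5]([CH:4]=[CH:3]2)[CH2:8]1`, what is the barrier of this step in two kinds of calculation, and what is to be allowed for on a next step of its class?

As drawn, from left to right, this step is a Diels-Alder reaction of a 2-pyrone with an alkene.

Two bonds have to be made: C5-C8 forms, joining one end of the ring diene to the methylene end of the alkene, and C6-C2 forms, joining the other end of the diene to the substituted alkene carbon. No bond breaks. The remaining changes are changes of order. C3-C6 drops to a single bond, C5-C4 drops to a single bond, C8-C2 drops to a single bond, and C4-C3 rises to a double bond.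

The pyrone ring is made up of C3, C4, C5, C6, a carbonyl carbon and a ring oxygen. Its carbonyl carbon is bonded to the ring oxygen and to C5, and the ring oxygen is bonded in turn to C6. The four atoms C6, C3, C4 and C5 each bear one hydrogen. In the alkene, C2 bears a methyl ester group and an acetoxy group, and C8 bears two hydrogens.

The product holds a new six-membered carbon ring, spanned by the lactone bridge of carbonyl carbon and ring oxygen. C2 now bears four carbon or oxygen neighbours: the ester carbon, the acetoxy oxygen, C6 and C8. C8 is a methylene group between C2 and C5, and C5 and C6 are the two bridgeheads, each with one hydrogen.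

The geometries come from B3LYP-D3(BJ)/def2-SVP; the barriers, electronic energies in the gas phase, count from the separated molecules.

13.7 kcal/mol at B3LYP-D3(BJ)/def2-SVP, 18.1 kcal/mol at ωB97M-V/def2-TZVP: this step's barrier moves by +4.4 kcal/mol between the two.

Among the 36 steps of its class computed alike the median move is +4.8 kcal/mol; between +3.9 kcal/mol and +6.6 kcal/mol lie eight of ten: this step lies inside that span.

In eight of ten or more of these steps the class's median, added to the barrier at B3LYP-D3(BJ)/def2-SVP, gave the barrier at ωB97M-V/def2-TZVP to within 1.8 kcal/mol: on a next step of the class computed alike allow for that much.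

For this step the sum is 18.5 kcal/mol and the barrier at ωB97M-V/def2-TZVP 18.1 kcal/mol: 0.4 kcal/mol apart, within the allowance; without the median added the miss is 4.4 kcal/mol; this step is one of the 36 steps counted.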